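The structures in `CC(=O)/[CH:5]=[N+:9](/C)[O-:8].c1coc([C:7]#[CH:4])n1>>CC(=O)[C@@H:5]1[N:9](C)[O:8][C:7](c2ncco2)=[CH:4]1` place an acetyl group on C5, which also carries one hydrogen and is double-bonded to N9. N9 bears a methyl group and O8, and the formal charges sit on these two atoms: plus on N9, minus on O8. In the other molecule, C4 and C7 share a triple bond. C4 carries a hydrogen, and C7 carries an oxazole ring, attached through the ring carbon that lies between its oxygen and its nitrogen. The step drawn here, read from left to right, is a 1,3-dipolar cycloaddition of a nitrone to an alkyne.

Two bonds form, C5-C4 and O8-C7, and they close a ring of five atoms: C5, C4, C7, O8 and N9. In the drawn product, C5-N9 drops to a single bond and C4-C7 is drawn as a double bond, while no formal charges remain. The acetyl group stays on C5, the methyl group on N9 and the oxazole ring on C7. The drawing leaves open where the transition state lies, how high it stands and in what order the new bonds arrive. The path followed here is s-trans at its transition state: the oxygen of the acetyl carbonyl lies on the side of its bond to C5 away from the double bond C5-N9.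

The setting, unless another is named: electronic energy, B3LYP-D3(BJ)/def2-SVP, the gas phase, with a barrier measured from the complex of the two partners. Bond orders are Wiberg bond orders in the IAO basis.

The two bonds to watch are C5-C4 and O8-C7. 26% of the way along the stretch of the path in which the bonds change, the electronic energy at B3LYP-D3(BJ)/def2-SVP in the gas phase lies 15.3 kcal/mol above the complex of the two partners; C5-C4 measures 2.25 Å (bond order 0.22), O8-C7 measures 2.36 Å (0.15).

Where does the transition state lie? The transition state lies at 38% of the stretch of the path in which the bonds change.

How high does that saddle point stand? The calculation arrives at a barrier that comes to 17.3 kcal/mol in electronic energy above the complex of the two partners at B3LYP-D3(BJ)/def2-SVP in the gas phase. Beside it stands a barrier that comes to 18.5 kcal/mol in electronic energy above the complex of the two partners at ωB97M-V/def2-TZVP//B3LYP-D3(BJ)/def2-SVP in the gas phase.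

How far have the forming bonds come at that point? The two forming bonds have made 33% of their change in bond order at the transition state, on average: by that measure (under 40% early, over 60% late) it is early; where it lies on the way, in per cent of the stretch, is another measure.

Do C5-C4 and O8-C7 change together or one after the other? Along the path O8-C7 lags behind C5-C4. Bond by bond, C5-C4 has made half of its change by 44% of the stretch of the path in which the bonds change, and O8-C7 has made half of its change by 64% of that stretch. The path has a single stage.

Back at C5-C4 and O8-C7, 73% of the way along the stretch of the path in which the bonds change, the electronic energy at B3LYP-D3(BJ)/def2-SVP in the gas phase lies 0.6 kcal/mol below the complex of the two partners; C5-C4 measures 1.60 Å (bond order 0.88), O8-C7 measures 1.86 Å (0.64). The path goes on beyond the point at 73% of that stretch: the energy there is still 37.1 kcal/mol above the minimum at the product end of the path. For the step as a whole, the calculation gives a reaction energy that comes to -37.7 kcal/mol in electronic energy between the minima at the two ends of the path at B3LYP-D3(BJ)/def2-SVP in the gas phase.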